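Bonds to make and bonds to break, read straight off `COC(=O)C[C:4]#[N+:3][N-:1][C:7](OC)=[O:5]>>COC(=O)C[c:4]1[n:3][n:1][c:7](OC)[o:5]1`: C4-O5 has to form, and no bond has to break outright. I go through the rest of the drawing atom by atom. C4 carries a methylene that leads to an ester group. C4 is triply bonded to N3, and N3 bears the formal plus charge. N3 is joined to N1, and N1 bears the formal minus charge. N1 is joined to C7. C7 holds O5 by a double bond and also carries a methoxy group. Now the right-hand side. C7-O5 drops to a single bond. N1-C7 rises to a double bond. C4-N3 drops to a double bond. The new ring has five atoms: C4, N3, N1, C7 and O5. The formal charges are gone from the drawing on that side.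

As drawn, from left to right, this step is a ring closure of an N-acyl nitrile imine to a 1,3,4-oxadiazole.

The ring closes through the carbonyl oxygen of the alkoxycarbonyl group on nitrogen, not through that group's alkoxy oxygen.

That settles what the drawing can tell me. The open questions are about energy. How high is the saddle point between these two structures? How far does that number differ from level to level? What reaction energy comes with each level? I fix the convention now.

Here the level is B3LYP-D3(BJ)/def2-SVP in the gas phase, energies are told in electronic energy and a barrier is measured from the reactant at its lowest located minimum, save where something else is named. The saddle point and the minima on both sides were optimised at B3LYP-D3(BJ)/def2-SVP. Each further level is a single point on those structures. I start with the geometry's own level. There the calculation finds a barrier of 11.4 kcal/mol above the reactant at its lowest located minimum, in electronic energy at B3LYP-D3(BJ)/def2-SVP in the gas phase. For the whole step from left to right, I write down a -23.4 kcal/mol reaction energy between the reactant and the product, each at its lowest located minimum, in electronic energy at B3LYP-D3(BJ)/def2-SVP in the gas phase.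

I take one change at a time. I hold the basis set and swap the functional. On the same geometries I get a barrier of 11.9 kcal/mol above the reactant at its lowest located minimum, in electronic energy at ωB97X-D/def2-SVP//B3LYP-D3(BJ)/def2-SVP in the gas phase. In electronic energy in the gas phase, the change from B3LYP-D3(BJ)/def2-SVP to ωB97X-D/def2-SVP//B3LYP-D3(BJ)/def2-SVP moves the barrier, counted from the reactant at its lowest located minimum, by 0.5 kcal/mol: the two values count as about the same. What about the whole step here? It comes with a -28.9 kcal/mol reaction energy between the reactant and the product, each at its lowest located minimum, in electronic energy at ωB97X-D/def2-SVP//B3LYP-D3(BJ)/def2-SVP in the gas phase.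

Next I hold the functional and swap the basis set. On the same geometries I now have a barrier of 11.7 kcal/mol above the reactant at its lowest located minimum, in electronic energy at ωB97X-D/def2-TZVP//B3LYP-D3(BJ)/def2-SVP in the gas phase. In electronic energy in the gas phase, the change from B3LYP-D3(BJ)/def2-SVP to ωB97X-D/def2-TZVP//B3LYP-D3(BJ)/def2-SVP moves the barrier, counted from the reactant at its lowest located minimum, by 0.3 kcal/mol: the two values count as about the same. The whole step carries a -28.7 kcal/mol reaction energy between the reactant and the product, each at its lowest located minimum, in electronic energy at ωB97X-D/def2-TZVP//B3LYP-D3(BJ)/def2-SVP in the gas phase.

One level remains, with another functional and another basis set. On those geometries I get a barrier of 12.6 kcal/mol above the reactant at its lowest located minimum, in electronic energy at M06-2X/6-311+G(d,p)//B3LYP-D3(BJ)/def2-SVP in the gas phase. In electronic energy in the gas phase, the change from B3LYP-D3(BJ)/def2-SVP to M06-2X/6-311+G(d,p)//B3LYP-D3(BJ)/def2-SVP raises the barrier, counted from the reactant at its lowest located minimum, by 1.2 kcal/mol. The whole step then carries a -29.1 kcal/mol reaction energy between the reactant and the product, each at its lowest located minimum, in electronic energy at M06-2X/6-311+G(d,p)//B3LYP-D3(BJ)/def2-SVP in the gas phase.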